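`CCC[C:8]([CH2:3][CH2:6][CH:2]=[CH2:5])=[CH2:9]`

Six carbons make up the ring in which everything happens: C9, C8, C3, C6, C2 and C5. In the starting diene `CCC[C:8]([CH2:3][CH2:6][CH:2]=[CH2:5])=[CH2:9]` the chain runs from the methylene end C9 through C8, C3 and C6 to the vinyl group made of C2 and C5, and a propyl group hangs on C8. The two alkene ends, C5 and C9, are unconnected. In the step, C5-C9 forms and C6-C3 breaks. C3-C8 rises to a double bond while C8-C9 drops to a single bond. On the other side of the ring, C2-C6 rises to a double bond and C5-C2 drops to a single bond. The product `C=CCCC(=C)CCC` is the same compound again, with the carbons in exchanged roles. At the saddle point the six reacting atoms form a ring in the boat shape.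

How high is the climb to this boat? And how does the answer depend on which kind of energy one quotes? A convention comes before any value: the level is ωB97M-V/def2-TZVP//B3LYP-D3(BJ)/def2-SVP in the gas phase and the energies are given in electronic energy, unless something else is named; a barrier is counted from the reactant at its lowest located minimum. For the bare climb the calculation finds a barrier in electronic energy above the reactant at its lowest located minimum at ωB97M-V/def2-TZVP//B3LYP-D3(BJ)/def2-SVP in the gas phase that comes to 45.0 kcal/mol.

Zero-point energy is the vibrational energy that a molecule keeps even at absolute zero, and reactant and saddle point each carry their own amount of it. With this term included, going from electronic energy to electronic energy with zero-point energy at B3LYP-D3(BJ)/def2-SVP in the gas phase lowers the barrier, counted from the reactant at its lowest located minimum, by 1.3 kcal/mol. The computed result is then a barrier in electronic energy with zero-point energy above the reactant at its lowest located minimum at ωB97M-V/def2-TZVP//B3LYP-D3(BJ)/def2-SVP in the gas phase that comes to 43.7 kcal/mol. One step on, going from electronic energy to enthalpy at B3LYP-D3(BJ)/def2-SVP in the gas phase lowers the barrier, counted from the reactant at its lowest located minimum, by 1.9 kcal/mol, and the saddle point stands at a barrier in enthalpy above the reactant at its lowest located minimum at ωB97M-V/def2-TZVP//B3LYP-D3(BJ)/def2-SVP in the gas phase that comes to 43.1 kcal/mol.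

What does the free energy do to the value? Here going from electronic energy to free energy (harmonic, 1 atm) at B3LYP-D3(BJ)/def2-SVP in the gas phase moves the barrier, counted from the reactant at its lowest located minimum, by 0.1 kcal/mol, which counts as about the same, and one obtains a barrier in free energy (harmonic, 1 atm) above the reactant at its lowest located minimum at ωB97M-V/def2-TZVP//B3LYP-D3(BJ)/def2-SVP in the gas phase that comes to 44.9 kcal/mol. Next comes the handling of the soft vibrations: going from electronic energy to free energy (low modes after Grimme, 1 atm) at B3LYP-D3(BJ)/def2-SVP in the gas phase moves the barrier, counted from the reactant at its lowest located minimum, by 0.4 kcal/mol, which counts as about the same. With that treatment and the other standard state, the boat saddle point has a barrier in free energy (low modes after Grimme, 1 M) above the reactant at its lowest located minimum at ωB97M-V/def2-TZVP//B3LYP-D3(BJ)/def2-SVP in the gas phase that comes to 44.6 kcal/mol.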